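`Cl[C:6]1=[CH:1][C@@H:8](c2ccccc2)[N:2]=[N:7][CH2:5]1`

Three groups stand on or beside the reacting atoms of this ring. C8 carries a phenyl ring and one hydrogen, C6 carries a chlorine, and C5 is a plain methylene between C6 and N7. C1 bears one hydrogen and links C6 to C8. The ring has six atoms: C6, C1, C8, N2, N7 and C5. It holds two double bonds, one between C1 and C6 and one between N2 and N7. Each nitrogen has one carbon neighbour, N2 being joined to C8 and N7 to C5.

The step as drawn is `Cl[C:6]1=[CH:1][C@@H:8](c2ccccc2)[N:2]=[N:7][CH2:5]1>>Cl[C:6](/[CH:1]=[CH:8]/c1ccccc1)=[CH2:5].[N:2]#[N:7]`. As drawn, from left to right, this step is a retro-Diels-Alder loss of dinitrogen from a 3,6-dihydropyridazine to a diene.

What has to change can be read from the drawing. C8-N2 breaks and C5-N7 breaks, so N2 and N7 leave the ring as dinitrogen, and N7-N2 rises to a triple bond. C8-C1 rises to a double bond, C6-C5 rises to a double bond, and C1-C6 drops to a single bond. The chlorine stays on C6 and the phenyl ring stays on C8. The four carbons C5, C6, C1 and C8 end as an open chain with two double bonds.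

How should such a step run, judging from the structures alone? The forecaster pictured a closed cycle of electrons around the ring. It expected one concerted fragmentation through a single transition state, with no intermediate on the way.

Where should that transition state lie? The forecaster reasoned that the very strong triple bond of dinitrogen should make the step strongly downhill, and that conjugation of the diene with the phenyl ring should add to this. A step so strongly downhill should reach its transition state early.

Which of the two breaking bonds should go faster? The forecaster argued that radical or cationic character growing at C8 would spread into the phenyl ring. The methylene at C5 would have no such outlet. So it expected C8-N2 to run ahead of C5-N7, on a path that would still have one stage.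

And how high should the barrier be? The forecaster reasoned that the cost should lie mostly in stretching two carbon-nitrogen bonds, and that the phenyl group should lower it somewhat. It thought the loss of dinitrogen from such a ring should be facile.

Now to the calculation, which needs two conventions. Unless something else is named, an energy here is an electronic energy at B3LYP-D3(BJ)/def2-SVP in the gas phase, and a barrier is counted from the minimum at the reactant end of the path. By bond order is meant the Wiberg bond order in the IAO basis, by charge the IAO charge.

What is there to look at along the path? The lengths and bond orders of the two breaking bonds, with the energy beside them. In the calculation, at 24% of the stretch of the path in which the bonds change the electronic energy at B3LYP-D3(BJ)/def2-SVP in the gas phase is 6.1 kcal/mol above the minimum at the reactant end of the path, with C8-N2 at 1.86 Å (bond order 0.60), C5-N7 at 1.66 Å (0.75).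

Where does the transition state lie? The transition state comes at 28% of the stretch of the path in which the bonds change. Its height in the calculation is a barrier of 6.3 kcal/mol in electronic energy above the minimum at the reactant end of the path at B3LYP-D3(BJ)/def2-SVP in the gas phase. Beside it stands a barrier of 10.2 kcal/mol in electronic energy above the minimum at the reactant end of the path at ωB97M-V/def2-TZVP//B3LYP-D3(BJ)/def2-SVP in the gas phase. On the height of the pass, the blind forecast of 26.0 kcal/mol for the barrier in electronic energy above the minimum at the reactant end of the path at B3LYP-D3(BJ)/def2-SVP in the gas phase lies 19.7 kcal/mol over the calculated value. The blind forecast that the transition state would be early holds: judged by how far the bond changes have come, the transition state is early.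

Do the two breaking bonds change together or one after the other? C8-N2 is half changed at 33% of the stretch of the path in which the bonds change. C5-N7 is half changed at 42% of that stretch. As to the sequence, the blind forecast that C8-N2 would change before C5-N7 along the path has the numbers leaning in its favour: they put C8-N2 ahead, though not by enough on every measure for a firm call.

In how many stages does the path run? The forecast that the path would run in one stage holds: along the path the bonds change in one stage.

The same two bonds can be read once more beyond the saddle point. On the other side of it, at 96% of the stretch of the path in which the bonds change the electronic energy at B3LYP-D3(BJ)/def2-SVP in the gas phase is 26.3 kcal/mol below the minimum at the reactant end of the path, with C8-N2 at 2.49 Å (bond order 0.05), C5-N7 at 2.49 Å (0.06). The point at 96% of that stretch is not the path's end: its energy stands 11.5 kcal/mol above the minimum at the product end of the path. The step has a -37.8 kcal/mol reaction energy in electronic energy between the minima at the two ends of the path at B3LYP-D3(BJ)/def2-SVP in the gas phase.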